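How do I think through this ring closure, and how high is its barrier from one setting to the next?

Start with the groups on the reacting atoms, which the drawing of the reaction gives you directly: `C/[N:3]=[N+:7](\C)[N-:8]C(=O)C(F)(F)F.C/[CH:5]=[CH:4]/OC(F)(F)F>>C[N:3]1[N:7](C)[N:8](C(=O)C(F)(F)F)[C@@H:5](C)[C@@H:4]1OC(F)(F)F`. On the left stands a chain of three nitrogens. N3 carries a methyl group and is joined by a double bond to N7. N7 carries a second methyl group and the formal positive charge. N8 carries the formal negative charge and a trifluoroacetyl group, so its neighbour is a carbonyl carbon that bears a trifluoromethyl group. The other molecule is an alkene. C5 carries a methyl group, C4 carries a trifluoromethoxy group, and each of these two carbons also has one hydrogen.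

Now look at the ends. The chain ends in N3 and N8, and the alkene has C4 and C5 to offer. The product shows how they pair up: N3 is bonded to C4, and N8 is bonded to C5. So the nitrogen with the methyl group meets the carbon with the trifluoromethoxy group, and the nitrogen with the trifluoroacetyl group meets the carbon with the methyl group. Going round the product, N3, N7, N8, C5 and C4 make a ring of five atoms.

Two bonds form, N3-C4 and N8-C5. N3-N7 drops to a single bond, and C4-C5 drops to a single bond. No bond of the drawing breaks. In the product all three nitrogens have single bonds only and the formal charges are gone, while C4 and C5 each bear four different groups. The step passes through an exo transition state. Endo and exo go by the alkene's methyl group here, and not by its ether group. How high is that pass?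

Each number in a solvent rests on single points at the gas-phase geometries, in electronic energy at B3LYP-D3(BJ)/def2-SVP, and is set against the gas phase; the barrier is counted from the complex of the two partners; up to 0.5 kcal/mol counts as about the same. The calculation finds a barrier of 16.3 kcal/mol in the gas phase. In acetonitrile the conductor-like model raises the barrier by 2.7 kcal/mol and SMD raises it by 2.8 kcal/mol. In toluene the conductor-like model raises the barrier by 1.5 kcal/mol and SMD raises it by 1.1 kcal/mol. Acetonitrile leaves the barrier 1.2 kcal/mol above where toluene leaves it, both in the conductor-like model. The charges are IAO charges. The labelled atoms are N3, N7 and N8 of the nitrogen chain and C4 and C5 of the alkene as drawn, and at them N3-C4 forms, N8-C5 forms, N3-N7 drops to a single bond and C4-C5 drops to a single bond. At the transition state the labelled atoms bear 0.25 e less charge, signs aside, than at the reactant end of the path. In every 100 steps computed alike whose labelled atoms bear over 0.10 e less charge, signs aside, at the transition state, acetonitrile in the conductor-like model lowers the barrier in 31, raises it in 34 and leaves it about the same in 35: this step belongs to the 34 with the higher barrier; in SMD acetonitrile raises this step's barrier.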